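`CCO[C:3]1=[C:2](C)[CH2:5][S:8](=O)(=O)[CH2:6]1`

An ethoxy group sits on C3 and a methyl group on C2, the two carbons of the ring double bond. Each of these carbons has a methylene neighbour in the ring: C6 is bonded to C3, and C5 is bonded to C2. Both methylene carbons are bonded to S8, which also carries two oxo oxygens, and the ring of the reactant, `CCO[C:3]1=[C:2](C)[CH2:5][S:8](=O)(=O)[CH2:6]1`, is five-membered: C2, C3, C6, S8 and C5. The reaction as drawn is `CCO[C:3]1=[C:2](C)[CH2:5][S:8](=O)(=O)[CH2:6]1>>CCO[C:3]([C:2](C)=[CH2:5])=[CH2:6].O=[S:8]=O`. The step drawn here, read from left to right, is a cheletropic loss of sulfur dioxide from a 3-sulfolene to a diene.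

The reactant is a neutral molecule with no formal charge on any atom, and the two substituents on the double bond differ, so the two halves of the ring differ as well: the C5 side bears the methyl group and the C6 side bears the ethoxy group. Two bonds break, C5-S8 and C6-S8, and both join sulfur to a methylene carbon. The other three changes lie along the carbon chain C5, C2, C3, C6: C5-C2 rises to a double bond, C3-C6 rises to a double bond, and C2-C3 drops to a single bond. S8 leaves with both of its oxygens as `O=S=O`. What remains is the open-chain diene `[CH2:5]=[C:2](C)[C:3](=[CH2:6])OCC`, with its two new double bonds ending in methylene groups at C5 and C6. The methyl group stays on C2, the ethoxy group stays on C3, and C5 and C6 each keep their two hydrogens.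

Barriers from the reactant at its lowest located minimum, in electronic energy, in the gas phase, on geometries optimised at B3LYP-D3(BJ)/def2-SVP. This step's barrier is 17.7 kcal/mol at B3LYP-D3(BJ)/def2-SVP and 31.6 kcal/mol at ωB97M-V/def2-TZVP: it moves by +13.9 kcal/mol. For that change the class's median is +14.2 kcal/mol over 477 steps computed alike; eight of ten lie between +13.2 kcal/mol and +15.4 kcal/mol; this step lies inside that span. The barrier at B3LYP-D3(BJ)/def2-SVP with the class's median added came within 1.2 kcal/mol of the barrier at ωB97M-V/def2-TZVP in eight of ten or more of these steps: allow for as much on a next step of the class. Held against this step: the sum, 31.9 kcal/mol, lies 0.3 kcal/mol from the barrier at ωB97M-V/def2-TZVP, 31.6 kcal/mol: inside the allowance.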